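What is the barrier of this step in each of two kinds of calculation, and what do I allow for on a next step of its kind?

Start with what sits on the reacting atoms in the drawing: `COc1cccc([S@@H+:2][Si-:7](C)C)c1>>COc1cccc([S:2][SiH:7](C)C)c1`. As drawn, from left to right, this step is a shift of a hydrogen from sulfur to silicon in the Lewis adduct of a silylene with a single thiol molecule, the second half of the insertion into the S-H bond, computed in the gas phase. On the left, S2 carries the aromatic ring, H2 and Si7, and it has a formal positive charge. The ring holds a methoxy group meta to the sulfur. Si7 carries two methyl groups and has a formal negative charge, and it bears no hydrogen. The two formal charges stand on neighbouring atoms. Across the arrow, S2-H2 breaks and Si7-H2 forms. In the product Si7 is neutral and bears the former H2 as its new substituent, beside its two methyl groups and S2, while S2 is neutral too and holds the ring and Si7.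

On geometries from B3LYP-D3(BJ)/def2-SVP throughout: electronic energies in the gas phase, with barriers from the reactant at its lowest located minimum. At B3LYP/def2-SVP this step's barrier is 6.1 kcal/mol, at B3LYP-D3(BJ)/def2-SVP 6.3 kcal/mol: a move by +0.2 kcal/mol. In its class the 141 steps computed alike have a median move of +0.7 kcal/mol; the middle eight tenths reach from -0.7 kcal/mol to +2.0 kcal/mol: this step lies inside that span. The median move of the class, +0.7 kcal/mol, falls short of the allowance in size, so the allowance weighs more; the class's median added to the barrier at B3LYP/def2-SVP estimates the barrier at B3LYP-D3(BJ)/def2-SVP for a next step computed alike, 1.4 kcal/mol being the allowance: eight of ten or more of the steps counted came within the allowance. 0.2 kcal/mol is this step's miss with nothing added, 0.5 kcal/mol its miss with the median added (6.1 kcal/mol gives 6.8 kcal/mol, against 6.3 kcal/mol at B3LYP-D3(BJ)/def2-SVP); the second is within the allowance; for this one step adding the median widens the miss. This step is one of the 141 steps counted.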